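`C/[N+:2]([CH2-:3])=[CH:5]/[C:1](C)=[O:6].C[Se][CH:4]=[CH2:7]>>C[Se][C@@H:4]1[CH2:3][N:2](C)[C@H:5]([C:1](C)=[O:6])[CH2:7]1`

`C/[N+:2]([CH2-:3])=[CH:5]/[C:1](C)=O.O=[N+]([O-])[CH:4]=[CH2:7]>>C[N:2]1[CH2:3][C@H:4]([N+](=O)[O-])[CH2:7][C@@H:5]1[C:1](C)=O`

Taken from left to right as drawn, the one reaction is a 1,3-dipolar cycloaddition of an azomethine ylide to an alkene and so is the other.

Both reactions have one and the same azomethine ylide on the left-hand side: N2 carries a methyl group and a formal positive charge, C3 is a methylene end with a formal negative charge, and C5 is double-bonded to N2 and carries an acetyl group through C1. Beside the ylide stands an alkene, with C4 double-bonded to the methylene carbon C7. In the methylseleno member, C4 carries a methylseleno group, attached through selenium; in the nitro member, it carries a nitro group, attached through nitrogen. Each right-hand side is a single molecule built on a saturated ring of five atoms, one of them nitrogen. The new bonds are the same in both reactions: C5-C7 forms and C3-C4 forms. The ring runs from N2 through C3, C4, C7 and C5 back to N2. C7-C4 drops to a single bond, the double bond between N2 and C5 becomes a single bond, and the formal charges on N2 and C3 are gone. Neither reaction loses a connection between two atoms. The changed group sits directly on C4, an atom that takes a new bond: on an alkene carbon on the left-hand side, and on a ring carbon between C3 and C7 on the right-hand side.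

A difference of 1.0 kcal/mol or less is too close to call; above that, the lower reaction energy is the more negative or less positive one; either member's reaction energy is a difference between the separate, relaxed molecules of the two sides: right-hand side less left-hand side; only the kind of energy changes; level and medium stay B3LYP-D3(BJ)/def2-SVP and the gas phase; the structures of reactants and products were optimised once, at B3LYP-D3(BJ)/def2-SVP, and their harmonic frequencies come from that level too; in the free energies the temperature is 298.15 K and each molecule is an ideal gas at 1 atm; two molecules end as one in both reactions: translation and rotation are given up for vibration, a loss of entropy that the free energy counts and the electronic energy does not.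

In electronic energy the methylseleno member shows a reaction energy of -50.1 kcal/mol, the nitro member one of -55.5 kcal/mol, so that the nitro member lies 5.4 kcal/mol lower.

Taken in free energy, the reaction energy is -32.5 kcal/mol in the methylseleno member's case and -37.2 kcal/mol in the nitro member's; the difference comes to 4.7 kcal/mol, and the lower value belongs to the nitro member.

The nitro member's reaction energy less the methylseleno member's equals the energy of an exchange on paper, in which the nitro member's reaction runs forwards and the methylseleno member's backwards.

The step from electronic energy to free energy changes the reaction energy of the methylseleno member by +17.6 kcal/mol and that of the nitro member by +18.3 kcal/mol; the difference was -5.4 kcal/mol and becomes -4.7 kcal/mol: a change of 0.7 kcal/mol.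

In this class, where 381 pairs of 354 reactions are counted, by size, reaction energies shift by 18.6 kcal/mol in the median and differences change by 0.5 kcal/mol; eight in ten differences change by no more than 1.0 kcal/mol; a lower member is named in electronic energy in 298 pairs; in free energy that member stays lower in 278, gives way in none, and the call is too close in 20; this pair is part of that count.

If a further pair from the class is to be judged, take the difference as it stands in electronic energy and use that value in free energy: eight pairs out of ten stay within 1.0 kcal/mol; the lower member stays the lower in 278 of 298 pairs that can be ranked; the 0.5 kcal/mol of a difference compares with 18.6 kcal/mol for a reaction energy on its own: at least double; the counts compare one setting with the other and give no verdict on the harmonic treatment.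

Carried over unchanged, this pair's difference would be off by 0.7 kcal/mol, within the 1.0 kcal/mol allowed; the ranking is the same both times: the nitro member lies lower in electronic energy and in free energy.

How often such an estimate holds was counted on some computed cases of the class; for further cases it may hold less often.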